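`[CH:9]#[N+:5][NH-:1].COC[C:2]1=[CH:4]CCC1`

Five atoms make the ring: C9, N5, N1, C2 and C4. I write the step down before I touch it: `[CH:9]#[N+:5][NH-:1].COC[C:2]1=[CH:4]CCC1>>COC[C@:2]12CCC[C@H:4]1[CH:9]=[N:5][NH:1]2`. The step drawn here, read from left to right, is a 1,3-dipolar cycloaddition of a nitrile imine to an alkene. Now I read the bonds off the drawing. C9 carries one hydrogen, and N1 carries one hydrogen. C2 holds the methoxymethyl group and stands in the carbon ring. C4 is its neighbour in that ring. Two bonds form: C9-C4 and N1-C2. C4-C2 drops to a single bond. C9-N5 is drawn triple on the left and double on the right. The product carries a new five-membered ring, fused to the old one at C4-C2.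

Now the questions. How high is the barrier of this one saddle point? From which starting point do I count it? How far does the number move when the level changes, and when the medium changes?

I fix the convention before any energy: the level is ωB97M-V/def2-TZVP//B3LYP-D3(BJ)/def2-SVP in the gas phase, the energies are given in electronic energy and a barrier is counted from the separated molecules, unless something else is named. The calculation gives a barrier of 7.7 kcal/mol in electronic energy above the separated molecules at ωB97M-V/def2-TZVP//B3LYP-D3(BJ)/def2-SVP in the gas phase. I write that down and move on.

The two partners also form a complex, a minimum at the reactant end of the path. That is a second starting point, under the same saddle point. For that count I note a barrier of 11.3 kcal/mol in electronic energy above the complex of the two partners at ωB97M-V/def2-TZVP//B3LYP-D3(BJ)/def2-SVP in the gas phase. How far apart do the two starting points lie at the level of the structures themselves? Counted from the complex of the two partners the barrier in electronic energy at B3LYP-D3(BJ)/def2-SVP in the gas phase is 5.6 kcal/mol higher than counted from the separated molecules. One caution: in a basis of this size each partner borrows the other's basis functions once the two are close, which lowers the complex and the transition state by a few kcal/mol against the separated molecules (basis-set superposition). I keep that remark with that pair of numbers.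

Now the level alone changes. One set of structures, the saddle point and the minima on both sides as optimised at B3LYP-D3(BJ)/def2-SVP, gives a barrier in electronic energy above the separated molecules in the gas phase of 3.9 kcal/mol at B3LYP-D3(BJ)/def2-SVP, 10.5 kcal/mol at B3LYP/6-31G(d), 6.9 kcal/mol at ωB97X-D/def2-SVP, 9.5 kcal/mol at ωB97X-D/def2-TZVP and 7.7 kcal/mol at ωB97M-V/def2-TZVP. I take the shifts one by one. With B3LYP-D3(BJ)/def2-SVP as the reference, B3LYP/6-31G(d)//B3LYP-D3(BJ)/def2-SVP gives a barrier, counted from the separated molecules, that is 6.6 kcal/mol higher, in electronic energy in the gas phase. Next, with B3LYP-D3(BJ)/def2-SVP as the reference, ωB97X-D/def2-SVP//B3LYP-D3(BJ)/def2-SVP gives a barrier, counted from the separated molecules, that is 3.0 kcal/mol higher, in electronic energy in the gas phase. Then, with B3LYP-D3(BJ)/def2-SVP as the reference, ωB97X-D/def2-TZVP//B3LYP-D3(BJ)/def2-SVP gives a barrier, counted from the separated molecules, that is 5.6 kcal/mol higher, in electronic energy in the gas phase.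

The medium comes next. One solvent, two models: the barrier, counted from the separated molecules, rises by 2.4 kcal/mol on the way from the gas phase into a conductor-like polarizable continuum model of acetonitrile, at B3LYP-D3(BJ)/def2-SVP, in electronic energy, and the barrier, counted from the separated molecules, rises by 1.7 kcal/mol on the way from the gas phase into the SMD (solvation model based on density) continuum model of acetonitrile, at B3LYP-D3(BJ)/def2-SVP, in electronic energy. A second solvent, two models again: the barrier, counted from the separated molecules, rises by 1.4 kcal/mol on the way from the gas phase into a conductor-like polarizable continuum model of toluene, at B3LYP-D3(BJ)/def2-SVP, in electronic energy, and the barrier, counted from the separated molecules, moves by 0.8 kcal/mol on the way from the gas phase into the SMD (solvation model based on density) continuum model of toluene, at B3LYP-D3(BJ)/def2-SVP, in electronic energy: the two values count as about the same.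

That leaves where the step leads. The step shows a reaction energy of -57.6 kcal/mol in electronic energy between the minima at the two ends of the path at B3LYP-D3(BJ)/def2-SVP in the gas phase. It also shows a reaction energy of -64.1 kcal/mol in electronic energy between the minima at the two ends of the path at ωB97M-V/def2-TZVP//B3LYP-D3(BJ)/def2-SVP in the gas phase.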